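What happens in this step, bond by bond, and what margin do I keep on its barrier?

Start with the drawing, and with the groups on the reacting atoms: `C[Se@:6](=[O:5])[CH2:3][CH2:2]c1ccccc1F>>C[Se:6][OH:5].Fc1ccccc1[CH:2]=[CH2:3]`. As drawn, from left to right, this step is a selenoxide syn elimination. In the reactant, Se6 carries a methyl group, the doubly bonded oxygen O5 and the methylene carbon C3, and its configuration is drawn as defined. C3 is bonded to C2, a second methylene carbon. C2 bears H2, one further hydrogen and a benzene ring, with a fluorine on the ring position next to the point of attachment. H2 passes from C2 to O5: the H2-O5 bond forms and the H2-C2 bond breaks. The C3-Se6 bond breaks too, and the molecule parts in two. C2-C3 rises to a double bond, and Se6-O5 drops to a single bond. In one product, Se6 stands between the methyl group and O5, which bears the former H2. The other product is a fluorinated styrene whose vinyl group is made of C2 and C3. At the saddle point the reacting atoms C2, C3, Se6, O5 and H2 form a ring of five atoms.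

The level is B3LYP-D3(BJ)/def2-SVP throughout, and the kind of energy is electronic; the structures are the gas-phase ones throughout, and a solvent model is laid on them in single-point calculations; a barrier is counted from the reactant at its lowest located minimum. For this step a barrier of 18.1 kcal/mol in the gas phase stands beside one of 19.8 kcal/mol in a conductor-like polarizable continuum model of acetonitrile: a change of +1.7 kcal/mol. Across the 134 steps counted in this class, the median of the shifts is +2.1 kcal/mol, and +0.8 kcal/mol to +3.0 kcal/mol is the span of eight in ten; this step, itself counted, lies within that span. As for a further step of this class, to get the barrier in the conductor-like model of acetonitrile, add 2.1 kcal/mol to the one in the gas phase; the margin on that is 1.3 kcal/mol (so far does the span reach from its median); what the margin covers is the shift's spread among the counted steps, not a model's error; the margin of this class is larger than half of its median shift (1.3 kcal/mol against 2.1 kcal/mol): in eight of ten counted steps the barrier shifts the same way, by +0.8 kcal/mol at one end and +3.0 kcal/mol at the other. Carried out on this step, the rule gives 18.1 kcal/mol plus 2.1 kcal/mol, that is 20.2 kcal/mol; in the conductor-like model of acetonitrile the calculation finds 19.8 kcal/mol, a distance of 0.4 kcal/mol, inside the margin; had nothing been added, 1.7 kcal/mol would lie between the two.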